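The ring of atoms in which the bonds change is to be read from the reaction as drawn: `[CH2:6]=[CH:9][CH:8]=[CH2:4].O=C1NC(=O)[CH:1]=[CH:7]1>>O=C1NC(=O)[C@H:1]2[CH2:4][CH:8]=[CH:9][CH2:6][C@@H:7]12`. At the saddle point six atoms make up that ring, in the sequence C6, C9, C8, C4, C1, C7. The chain C6, C9, C8, C4 comes from the diene `C=CC=C`, and C1 and C7 are the doubly bonded carbons in the five-membered ring of `O=C1C=CC(=O)N1`. As drawn, from left to right, this step is a Diels-Alder reaction.

Which bonds have to change? Two bonds form, C6-C7 and C4-C1. C6-C9 drops to a single bond, C8-C4 drops to a single bond, and C7-C1 drops to a single bond. C9-C8 rises to a double bond.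

What shape does the saddle point take? It is endo: the rest of the dienophile's ring, the ring that holds C7 and C1, points towards the diene's two inner carbons, C9 and C8.

Where do the structures come from, and how high is the barrier? The saddle point and the minima on both sides were optimised at B3LYP-D3(BJ)/def2-SVP, and every other level named below is a single point on those geometries. The level is B3LYP-D3(BJ)/def2-SVP in the gas phase, the energies are given in electronic energy and a barrier is counted from the separated molecules, unless something else is named. The calculation gives a barrier of 5.9 kcal/mol at B3LYP-D3(BJ)/def2-SVP in the gas phase, in electronic energy, above the separated molecules. Beside it stands a -49.7 kcal/mol reaction energy at B3LYP-D3(BJ)/def2-SVP in the gas phase, in electronic energy, between the separate, relaxed molecules of the two sides.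

How much of that number depends on the level? One basis set after another comes next, and the question goes to B3LYP-D3(BJ)/6-31G(d) to begin with. On those geometries the step has a barrier of 5.7 kcal/mol at B3LYP-D3(BJ)/6-31G(d)//B3LYP-D3(BJ)/def2-SVP in the gas phase, in electronic energy, above the separated molecules. With it comes a -48.9 kcal/mol reaction energy at B3LYP-D3(BJ)/6-31G(d)//B3LYP-D3(BJ)/def2-SVP in the gas phase, in electronic energy, between the separate, relaxed molecules of the two sides. Going from B3LYP-D3(BJ)/def2-SVP to B3LYP-D3(BJ)/6-31G(d)//B3LYP-D3(BJ)/def2-SVP, in electronic energy in the gas phase, moves the barrier, counted from the separated molecules, by 0.2 kcal/mol: the two values count as about the same.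

What does B3LYP/6-31G(d) say of the same step? The step has a barrier of 16.4 kcal/mol at B3LYP/6-31G(d)//B3LYP-D3(BJ)/def2-SVP in the gas phase, in electronic energy, above the separated molecules. Alongside stands a -40.4 kcal/mol reaction energy at B3LYP/6-31G(d)//B3LYP-D3(BJ)/def2-SVP in the gas phase, in electronic energy, between the separate, relaxed molecules of the two sides. Going from B3LYP-D3(BJ)/def2-SVP to B3LYP/6-31G(d)//B3LYP-D3(BJ)/def2-SVP, in electronic energy in the gas phase, raises the barrier, counted from the separated molecules, by 10.5 kcal/mol.

Now another functional on the original basis set: how high is the barrier at PBE0-D3(BJ)/def2-SVP? On the same geometries the calculation returns a barrier of 4.0 kcal/mol at PBE0-D3(BJ)/def2-SVP//B3LYP-D3(BJ)/def2-SVP in the gas phase, in electronic energy, above the separated molecules. Next to that barrier stands a -60.1 kcal/mol reaction energy at PBE0-D3(BJ)/def2-SVP//B3LYP-D3(BJ)/def2-SVP in the gas phase, in electronic energy, between the separate, relaxed molecules of the two sides. Going from B3LYP-D3(BJ)/def2-SVP to PBE0-D3(BJ)/def2-SVP//B3LYP-D3(BJ)/def2-SVP, in electronic energy in the gas phase, lowers the barrier, counted from the separated molecules, by 1.9 kcal/mol.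

And at ωB97X-D/def2-SVP? Here the step shows a barrier of 9.9 kcal/mol at ωB97X-D/def2-SVP//B3LYP-D3(BJ)/def2-SVP in the gas phase, in electronic energy, above the separated molecules. The two sides are then set apart by a -57.9 kcal/mol reaction energy at ωB97X-D/def2-SVP//B3LYP-D3(BJ)/def2-SVP in the gas phase, in electronic energy, between the separate, relaxed molecules of the two sides. Going from B3LYP-D3(BJ)/def2-SVP to ωB97X-D/def2-SVP//B3LYP-D3(BJ)/def2-SVP, in electronic energy in the gas phase, raises the barrier, counted from the separated molecules, by 4.0 kcal/mol.

One question remains: what does the basis set of ωB97X-D/def2-TZVP give for this saddle point? On those same geometries the step carries a barrier of 13.6 kcal/mol at ωB97X-D/def2-TZVP//B3LYP-D3(BJ)/def2-SVP in the gas phase, in electronic energy, above the separated molecules. Beside that barrier stands a -49.8 kcal/mol reaction energy at ωB97X-D/def2-TZVP//B3LYP-D3(BJ)/def2-SVP in the gas phase, in electronic energy, between the separate, relaxed molecules of the two sides. Going from B3LYP-D3(BJ)/def2-SVP to ωB97X-D/def2-TZVP//B3LYP-D3(BJ)/def2-SVP, in electronic energy in the gas phase, raises the barrier, counted from the separated molecules, by 7.7 kcal/mol.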